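How much does it cost you to stitch this azide onto this alkyne? Here is the reaction as drawn: `c12c(cccc1O)c(ccn2)CN1CCN(C[C:3]#[CH:9])CC1.C([N:7]=[N+:6]=[N-:5])c1ccc(F)cc1>>[n:7]1(Cc2ccc(cc2)F)[c:3]([cH:9][n:5][n:6]1)CN1CCN(CC1)Cc1c2cccc(O)c2ncc1`. The reaction is a cycloaddition of an azide to a terminal alkyne that gives the 1,5-triazole.

Begin with the labels and read the atoms one by one. In the substrate, C9 is the terminal alkyne carbon and carries the hydrogen. C3 is the inner alkyne carbon, and it bears a methylene group joined to a ring nitrogen. The ring system with the hydroxy group hangs on the other nitrogen of that ring, and it holds no reacting atom. In the fluorobenzyl azide, N7 bears the benzylic methylene group, N6 is the central nitrogen and N5 is the terminal one. The fluorine stands para to that methylene group on the benzene ring.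

What has to happen to these atoms? C9-N5 forms, and C3-N7 forms. The product holds a five-membered ring. In it, C3 and N7 are neighbours, and each carries its methylene group.

That leaves you with some open questions. How long are the forming bonds at the transition state? What has become of the bonds inside the alkyne and the azide? Which partner gives electrons? The geometries and energies were computed with a neural network potential, OrbMol v2. The potential aims to copy ωB97M-V with def2-TZVPD. Geometries and energies both include a correction from a small network taught on similar steps at the potential's target DFT level.

Take the lengths. The saddle point shows C9-N5 measuring 2.12 Å and C3-N7 at 2.15 Å. For comparison, you have C9-N5 of length 1.36 Å at the path's product end and C3-N7 at 1.35 Å at the end of the path.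

One definition is needed here: bond orders (Wiberg) and charges were taken from GFN2-xTB. For the forming bonds, you find a bond order of 0.29 for C9-N5 at the transition state and a bond order of 0.24 for C3-N7. And inside the alkyne and the azide? There you read a bond order of 2.58 for C9-C3, a bond order of 1.47 for N7-N6 and a bond order of 2.06 for N6-N5.

Now, who gives electrons? The substrate has given up electron density at the saddle point, and the fluorobenzyl azide has taken up electron density at the transition state.

Back to the cost you were asked about. For the energies, you need the setting: gas-phase electronic energy, with barriers counted from the two partners' complex. The calculation gives this step a barrier of 22.7 kcal/mol. And what lies beyond the barrier? Here you have a -72.7 kcal/mol reaction energy, from one end of the path to the other. The start is one located arrangement of the partners, in one conformer, which need not be the lowest.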